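Begin with the groups on the reacting atoms, as drawn in `FC(F)(F)[C+]([CH:5]=[CH2:1])/[CH:8]=[CH:9]/C(F)(F)F>>FC(F)(F)C1=[CH:8][C@H:9](C(F)(F)F)[CH2:1][CH+:5]1`. The cationic carbon in the middle of the chain carries a trifluoromethyl group and has C5 on one side and C8 on the other. C9, at one end of the chain, carries a second trifluoromethyl group and one hydrogen. C1, at the other end, is a plain methylene end with no group on it. C5 and C8 each carry one hydrogen. In the drawing, C5 is double-bonded to C1, and C8 is double-bonded to C9. Nothing is added and nothing leaves: reactant and product hold the same atoms.

The drawn product is a five-membered ring. In it, C9 is a stereocentre that still carries its trifluoromethyl group and one hydrogen, C1 is a ring methylene, and the cationic centre stands on C5, which keeps its one hydrogen. The other trifluoromethyl group stays on its carbon, and that carbon now has a double bond to C8.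

As drawn, from left to right, this step is a 4 pi electrocyclic ring closure of a pentadienyl cation.

Now the bonds. By bond order is meant the Wiberg bond order in the IAO basis, by charge the IAO charge. C1-C9 is the one new bond in the drawing, and it closes the ring. C1-C5 drops to a single bond. C8-C9 drops to a single bond.

For the path itself, energies are given in electronic energy at B3LYP-D3(BJ)/def2-SVP in the gas phase, unless something else is named, and a barrier is counted from the minimum at the reactant end of the path. The atoms to look at are C1 and C9. At 25% of the stretch of the path in which the bonds change the electronic energy at B3LYP-D3(BJ)/def2-SVP in the gas phase is 3.8 kcal/mol above the minimum at the reactant end of the path, with C1-C9 at 2.53 Å (bond order 0.21).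

Where does the transition state for closing C1-C9 lie? The transition state lies at 45% of the stretch of the path in which the bonds change. How high is the barrier to closing C1-C9? The calculation gives a barrier of 4.7 kcal/mol in electronic energy above the minimum at the reactant end of the path at B3LYP-D3(BJ)/def2-SVP in the gas phase. A second calculation on the closing of C1-C9 has a barrier of 3.0 kcal/mol in electronic energy above the minimum at the reactant end of the path at ωB97M-V/def2-TZVP//B3LYP-D3(BJ)/def2-SVP in the gas phase.

How far has the bond change come at that transition state? Judged by how far the bond change has come at the transition state, 27% (under 40% early, over 60% late), the transition state is early; the per cent of the stretch says where it lies on the way, which is another measure. At what point of the stretch is the change in C1-C9 halfway? C1-C9 is half changed at 62% of the stretch of the path in which the bonds change. The path has a single stage.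

The atoms to look at once more are C1 and C9. At 96% of the stretch of the path in which the bonds change the electronic energy at B3LYP-D3(BJ)/def2-SVP in the gas phase is 14.5 kcal/mol below the minimum at the reactant end of the path, with C1-C9 at 1.61 Å (bond order 0.93).

The point at 96% of that stretch is not the path's end: its energy stands 9.8 kcal/mol above the minimum at the product end of the path. The step has a -24.3 kcal/mol reaction energy in electronic energy between the minima at the two ends of the path at B3LYP-D3(BJ)/def2-SVP in the gas phase.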